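How high is the barrier when this bicycle gives up its two bridging nitrogens, and what do the bonds look like at the top of the climb?

Let us begin with what the forecaster could see and what it could not. What it lacked was every computed number; what it had was the drawn step, `CN(C)C(=O)[C@H]1C[C@H:3]2[CH:1]=[N:4][C@@H:8]1[N:6]=[N:7]2>>CN(C)C(=O)[C@H]1C[CH:3]=[CH:1][N:4]=[CH:8]1.[N:7]#[N:6]`, along with the list of bonds that change. The step drawn here, read from left to right, is a retro-Diels-Alder loss of dinitrogen from the bicyclic adduct of an azine and an alkene.

Read the drawing slowly with me. A six-membered ring runs through C3, C1, N4 and C8 and two further carbons, a methylene and the carbon that bears the dimethylamide group. C3 and C8 are the bridgeheads, and N6 and N7, joined by a double bond, span them. C1 and N4 share a double bond in the ring, and C8 is bonded to two nitrogens, N4 and N6. On the right of the arrow stand dinitrogen and a six-membered ring that has lost the bridge. To get there, C3-N7 and N6-C8 break, and N7-N6 rises to a triple bond. In the ring, C3-C1 and C8-N4 each rise to a double bond, while N4-C1 drops to a single bond.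

Now the forecast. The forecaster reasoned that dinitrogen should be a very stable fragment to leave, and that the reaction should be strongly exothermic. The forecaster reasoned that the nitrogen-nitrogen bond, already double, should help, and that breaking two sigma bonds in one step should still set the height of the barrier. From a strongly exothermic step one would expect an early transition state, with both breaking bonds stretched beyond their normal lengths. The forecaster reasoned that a carbon between two nitrogens should make N6-C8 the weaker and more polarized bond. Positive character developing at C8 would find support in the lone pair of N4, so N6-C8 should stretch further at the transition state. The forecaster expected C3-N7 to stretch less.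

Before any energy, a word on convention: energies are given in enthalpy at ωB97M-V/def2-TZVP//B3LYP-D3(BJ)/def2-SVP in the gas phase, unless something else is named, and a barrier is counted from the reactant at its lowest located minimum. The overall step comes with a -35.7 kcal/mol reaction energy in enthalpy between the separate, relaxed molecules of the two sides at ωB97M-V/def2-TZVP//B3LYP-D3(BJ)/def2-SVP in the gas phase. Turning to the height of the climb, the barrier in enthalpy above the reactant at its lowest located minimum in the gas phase, always with the saddle point and the minima on both sides as optimised at B3LYP-D3(BJ)/def2-SVP, comes to 6.3 kcal/mol at B3LYP-D3(BJ)/def2-SVP, 8.6 kcal/mol at M06-2X/def2-TZVP, 10.3 kcal/mol at ωB97X-D/6-311+G(d,p), 11.3 kcal/mol at ωB97X-D/def2-SVP and 10.0 kcal/mol at ωB97M-V/def2-TZVP. The blind forecast of 25.0 kcal/mol for the barrier in enthalpy above the reactant at its lowest located minimum at ωB97M-V/def2-TZVP//B3LYP-D3(BJ)/def2-SVP in the gas phase came out 15.0 kcal/mol too high.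

Now the surroundings. Going from the gas phase to the SMD (solvation model based on density) continuum model of toluene at B3LYP-D3(BJ)/def2-SVP, in electronic energy, raises the barrier, counted from the reactant at its lowest located minimum, by 1.2 kcal/mol. In the same way, going from the gas phase to the SMD (solvation model based on density) continuum model of acetonitrile at B3LYP-D3(BJ)/def2-SVP, in electronic energy, raises the barrier, counted from the reactant at its lowest located minimum, by 2.3 kcal/mol.

The geometry of the two breaking bonds comes next. Take the bond at C3: the calculation has C3-N7 measuring 1.51 Å at the reactant end of the path, then C3-N7 measuring 1.86 Å at the transition state. The forecast of 1.75 Å for C3-N7 came out 0.11 Å too short, which counts as a hit. Over at C8 the optimised path has N6-C8 measuring 1.51 Å at the reactant end of the path, then N6-C8 measuring 1.80 Å at the transition state. The forecast of 1.95 Å for N6-C8 came out 0.15 Å too long, which counts as a hit. N6-C8 at the transition state, 1.80 Å, is shorter than C3-N7, 1.86 Å. The blind forecast that N6-C8 would stretch further than C3-N7 does not hold.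

Across the top of the climb the calculation finds a single imaginary frequency of 513i cm-1. C3-N7 makes up 55% of the stretching of the two breaking bonds in the imaginary mode, and N6-C8 makes up 45% of the stretching of the two breaking bonds in the imaginary mode.

One more convention comes in here: the charges are IAO charges and the bond orders are of Wiberg's kind, in the IAO basis, at B3LYP-D3(BJ)/def2-SVP. The two breaking bonds stand at a bond order of 0.56 for C3-N7 at the transition state and a bond order of 0.58 for N6-C8. The other ring bonds in play show a bond order of 1.25 for C3-C1, a bond order of 1.28 for C8-N4 and a bond order of 1.57 for N4-C1. Between the departing nitrogens the calculation has a bond order of 2.34 for N7-N6.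

What remains is the look of the saddle point. C3-N7 stands at 40% of its change in bond order, and N6-C8 stands at 38% of its change in bond order. C3-N7 and N6-C8 are about equally far along at the transition state. The step has a synchronicity of 0.97 at the transition state. Along the path the bonds change in one stage. The two breaking bonds have made 39% of their change in bond order on average at the transition state. The blind forecast that the transition state would be early holds: this is an early transition state.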